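Groups at the reacting atoms first. The nitrone `CC[N+:8](=[CH2:1])[O-:9]` has an ethyl group on N8, which carries the formal positive charge; O9, bonded to that nitrogen, carries the formal negative charge, and C1 is a methylene end, double-bonded to N8. The alkyne `C[C:6]#[C:7]C(F)F` is unsymmetrical: a methyl group on C6, a difluoromethyl group on C7, and no hydrogen on either alkyne carbon. The whole step: `CC[N+:8](=[CH2:1])[O-:9].C[C:6]#[C:7]C(F)F>>CC[N:8]1[CH2:1][C:7](C(F)F)=[C:6](C)[O:9]1`. As drawn, from left to right, this step is a 1,3-dipolar cycloaddition of a nitrone to an alkyne. C1-C7 forms, tying the methylene end to the carbon with the difluoromethyl group, and O9-C6 forms, tying the oxygen to the carbon with the methyl group. C1-N8 drops to a single bond, and the triple bond C7-C6 becomes a double bond. New in the product `CCN1CC(C(F)F)=C(C)O1` is a neutral five-membered ring with oxygen and nitrogen next to each other and the carbon-carbon double bond inside it. On geometries from B3LYP-D3(BJ)/def2-SVP throughout: electronic energies in the gas phase, with barriers from the complex of the two partners. This step's barrier reads 14.7 kcal/mol at B3LYP-D3(BJ)/def2-SVP and 16.4 kcal/mol at ωB97M-V/def2-TZVP, a move by +1.7 kcal/mol. In its class the 55 steps computed alike have a median move of +1.8 kcal/mol; between +0.7 kcal/mol and +3.2 kcal/mol fall eight of ten moves: this step lies inside that span. The class's median added to the barrier at B3LYP-D3(BJ)/def2-SVP estimates the barrier at ωB97M-V/def2-TZVP for a next step computed alike, 1.4 kcal/mol being the allowance: the sum lay that near in eight of ten or more of the steps counted. If nothing is added, this step's barrier at B3LYP-D3(BJ)/def2-SVP is 1.7 kcal/mol off the one at ωB97M-V/def2-TZVP; the sum with the median, 16.5 kcal/mol, is 0.1 kcal/mol off, within the allowance. This step is one of the 55 steps counted.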